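Student: What does "the barrier" of this step actually mean, when one saddle point can be quoted with several numbers?

Tutor: Let us begin with the drawing: `O=c1o[c:3](-c2ccccc2)[cH:8][cH:5][cH:9]1.C[C:4]#[CH:7]>>C[C:4]1=[CH:7][C@H:9]2C(=O)O[C@:3]1(c1ccccc1)[CH:8]=[CH:5]2`. In the six-membered ring of the pyrone, C3 carries the phenyl group and is bonded to the ring oxygen, while C9 carries a hydrogen and stands next to the carbonyl carbon. On the alkyne, C4 carries the methyl group and C7 carries a hydrogen. Two bonds must form, C9-C7 and C3-C4. Within the ring, C9-C5 and C8-C3 each drop to a single bond, and C5-C8 rises to a double bond; in the alkyne, C4-C7 drops from a triple to a double bond. As drawn, from left to right, this step is a Diels-Alder reaction of a 2-pyrone with an alkyne.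

That leaves three questions. How high is the saddle point above the two molecules? What becomes of that number when the same geometries are taken to other levels? And where does the step lead? A barrier quoted alone leaves open which energy it is, where it is counted from, and at which level and in which medium it belongs. The level is ωB97M-V/def2-TZVP//B3LYP-D3(BJ)/def2-SVP in the gas phase and the energies are given in electronic energy, unless something else is named; a barrier is counted from the separated molecules. On that footing, the calculation finds a barrier in electronic energy above the separated molecules at ωB97M-V/def2-TZVP//B3LYP-D3(BJ)/def2-SVP in the gas phase that comes to 24.5 kcal/mol. This is one correct answer to your question, and it stands for one choice of energy, zero, level and medium.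

Now hold the geometries fixed and change the level alone. What happens to the number? Side by side, on the geometries optimised at B3LYP-D3(BJ)/def2-SVP, the saddle point's and those of the minima on both sides, the barrier in electronic energy above the separated molecules in the gas phase comes to 20.2 kcal/mol at B3LYP-D3(BJ)/def2-SVP, 25.4 kcal/mol at ωB97X-D/6-311+G(d,p), 26.9 kcal/mol at ωB97X-D/def2-TZVP and 24.5 kcal/mol at ωB97M-V/def2-TZVP. Each of these values belongs to the same saddle point. Two of them can also be set against the level that supplied the geometries. In electronic energy in the gas phase, the change from B3LYP-D3(BJ)/def2-SVP to ωB97X-D/6-311+G(d,p)//B3LYP-D3(BJ)/def2-SVP raises the barrier, counted from the separated molecules, by 5.2 kcal/mol. Likewise, in electronic energy in the gas phase, the change from B3LYP-D3(BJ)/def2-SVP to ωB97X-D/def2-TZVP//B3LYP-D3(BJ)/def2-SVP raises the barrier, counted from the separated molecules, by 6.7 kcal/mol.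

Last, where does the path end? The step ends with a reaction energy of -29.5 kcal/mol in electronic energy between the minima at the two ends of the path at ωB97M-V/def2-TZVP//B3LYP-D3(BJ)/def2-SVP in the gas phase. The same path shows a reaction energy of -24.2 kcal/mol in electronic energy between the minima at the two ends of the path at B3LYP-D3(BJ)/def2-SVP in the gas phase.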